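`C1CC1[N+:7](=[CH2:9])[O-:4].Fc1cc(F)cc([C:8]#[N:6])c1`

A cyclopropyl group sits on the nitrogen N7 and a difluorophenyl ring on the nitrile carbon C8 in the reaction as drawn: `C1CC1[N+:7](=[CH2:9])[O-:4].Fc1cc(F)cc([C:8]#[N:6])c1>>Fc1cc(F)cc([C:8]2=[N:6][CH2:9][N:7](C3CC3)[O:4]2)c1`. The step drawn here, read from left to right, is a 1,3-dipolar cycloaddition of a nitrone to a nitrile.

In the nitrone, N7 carries a formal positive charge and three substituents: the cyclopropyl group through a single bond, the methylene carbon C9 through a double bond, and O4, which holds the formal negative charge, through a single bond. C9 bears two hydrogen atoms, and O4 has N7 as its one neighbour. The three-membered ring is joined to N7 through one of its carbons, which stands next to the reacting atoms and is not one of them. In the second molecule, C8 and N6 are joined by a triple bond. N6 is a terminal atom with no substituent, and C8 has the benzene ring as its one further neighbour. That ring carries two fluorine atoms, both meta to the carbon that holds C8, and three hydrogen atoms.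

Two bonds form: C9-N6, between the methylene carbon and the nitrile nitrogen, and O4-C8, between the nitrone oxygen and the nitrile carbon. In the same step, C9-N7 drops to a single bond and N6-C8 drops to a double bond. At the saddle point the reacting atoms form a ring of five atoms.

The product holds a new five-membered ring of O4, C8, N6, C9 and N7. In it C8 bears the difluorophenyl ring, O4 and a double bond to N6; C9 is a methylene group between N6 and N7; N7 bears the cyclopropyl group, and the drawn product has no formal charges.

Gas phase, electronic energies, barriers from the separated molecules; the geometries come from B3LYP-D3(BJ)/def2-SVP. Between B3LYP-D3(BJ)/def2-SVP and B3LYP-D3(BJ)/def2-TZVP this step's barrier moves by +4.5 kcal/mol: from 8.6 kcal/mol to 13.1 kcal/mol. In its class, 36 steps computed alike, the same change comes to +4.7 kcal/mol in the median and to between +4.1 kcal/mol and +5.8 kcal/mol in eight of ten: this step lies inside that span. Add the class's median to a barrier at B3LYP-D3(BJ)/def2-SVP: in eight of ten or more of these steps the sum lay within 1.1 kcal/mol of the barrier at B3LYP-D3(BJ)/def2-TZVP; on a next step of the class allow for as much. For this step too the sum came within the allowance: 13.3 kcal/mol, 0.2 kcal/mol from its barrier at B3LYP-D3(BJ)/def2-TZVP; with nothing added the two barriers lie 4.5 kcal/mol apart; this step is one of the 36 steps counted.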